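The 2-pyridyl member: `CO[C:6]1=[C:7](c2ccccn2)[CH2:1][N:3]=[N:2][CH2:9]1>>CO[C:6]([C:7](c1ccccn1)=[CH2:1])=[CH2:9].[N:3]#[N:2]`

The chloro member: `CO[C:6]1=[C:7](Cl)[CH2:1][N:3]=[N:2][CH2:9]1>>CO[C:6]([C:7](Cl)=[CH2:1])=[CH2:9].[N:3]#[N:2]`

Read from left to right, both reactions drawn here are of one class: each is a retro-Diels-Alder loss of dinitrogen from a 3,6-dihydropyridazine to a diene.

In the 2-pyridyl member and the chloro member alike, the skeleton is a six-membered ring of four carbons and two nitrogens, running C6, C7, C1, N3, N2, C9 and back to C6. C6-C7 is drawn as a double bond, and so is N2-N3. C1 and C9 are methylene carbons, each bonded to one ring nitrogen. C6 carries a methoxy group in both. The bond changes are shared too. C1-N3 breaks and C9-N2 breaks, and no new bond joins atoms that were apart. C1-C7 rises to a double bond, C6-C9 rises to a double bond, and C7-C6 drops to a single bond. N2-N3, a double bond in the ring, ends as the triple bond of dinitrogen. The one group changed stands on C7: a pyridine ring bonded through the carbon beside its nitrogen in the 2-pyridyl member, a chlorine atom in the chloro member. C7 is in neither breaking bond. It sits next to C1, which loses its bond to N3. Each member gives dinitrogen and an open-chain diene, with C1-C7 and C6-C9 as its double bonds, the methoxy group on C6 and the changed group on C7.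

Electronic energy and the level B3LYP-D3(BJ)/def2-SVP apply to every barrier here; gaps of 1.0 kcal/mol or less are left uncalled; the energies in both media rest on the geometries optimised in the gas phase; a barrier means, for both members, the height above the reactant at its lowest located minimum. The 2-pyridyl member's barrier stands at 10.5 kcal/mol and the chloro member's at 11.3 kcal/mol in the gas phase, a gap of 0.8 kcal/mol: too close to call. In a conductor-like polarizable continuum model of acetonitrile the calculation gives 13.0 kcal/mol for the 2-pyridyl member and 11.1 kcal/mol for the chloro member; the gap is 1.9 kcal/mol, and the lower barrier is the chloro member's. The change from the gas phase to the conductor-like model of acetonitrile moves the 2-pyridyl member's barrier by +2.5 kcal/mol and the chloro member's by -0.2 kcal/mol; with its sign, as the chloro member's barrier less the 2-pyridyl member's, the gap reads +0.8 kcal/mol and then -1.9 kcal/mol: a move of 2.7 kcal/mol. With 315 pairs of 253 reactions of this class counted, a gap moves by 0.4 kcal/mol in the median where a barrier moves by 1.9 kcal/mol (sizes alone), and by 0.8 kcal/mol or less in eight pairs of ten; 144 of the pairs have a gap that is called in the gas phase: in the conductor-like model of acetonitrile the order is kept in 124 of these, turned round in 1 and too close to call in 19; this pair is one of those counted. Turning to a further pair of the class, carry the gap over from the gas phase to the conductor-like model of acetonitrile unchanged and allow 0.8 kcal/mol, which covers eight cases of ten; against a gap's 0.4 kcal/mol, a barrier's own median move is 1.9 kcal/mol: twice as much or more; none of these numbers says how accurate the continuum model is. For this pair the gap's move is 2.7 kcal/mol: beyond the 0.8 kcal/mol that covers eight cases of ten; in the gas phase the two are too close to call; in the conductor-like model of acetonitrile the chloro member has the lower barrier.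

How often such an estimate holds was counted on some computed cases of the class; for further cases it may hold less often.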